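Start with the bonds to be made and broken in this step, read by their labels: `[C@@H]1(C(=O)OCC)N=C(O[C@@H]1C)c1c([c:3]c(Br)cc1)OC[CH:9]=[CH2:7]>>[C@H]1([C@@H](N=C(O1)c1ccc([c:3]2[CH2:7][CH:9]COc21)Br)C(=O)OCC)C`. C7-C3 forms, joining the terminal methylene carbon C7 of the allyl group to the ring carbon C3, which carries the radical. Which bond breaks? None as drawn; the double bond C7-C9 turns into a single bond, and the product carries its radical on C9. This is a six-membered ring closure by an aryl radical on an allyl group.

Now, what sits next to the reacting atoms? On one side of C3 you find the carbon bearing bromine, and on the other the carbon bearing the oxygen of the allyl ether. That oxygen reaches C9 through one methylene group. The neighbouring ring position holds the five-membered ring of nitrogen and oxygen, with its ester group and its methyl group.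

What do you want to know next? How long is C7-C3 at the saddle, and how much has C7-C9 changed there? The saddle point shows a C7-C3 separation of 2.34 Å at the saddle, beside C7-C9 at 1.34 Å in the transition structure. Set that second value between a C7-C9 distance of 1.32 Å at the path's start and a C7-C9 distance of 1.48 Å at the product end of the path. The new bond, for its part, comes with C7-C3 measuring 1.51 Å in the path's last minimum.

What is the barrier, then, and where does the step finish? Turning to energies, barriers start from the reactant-side minimum, in gas-phase free energy (298 K, 1 atm, Grimme's treatment of low modes). Geometries and energies were computed with a neural network potential named OrbMol v2. You face a barrier of 6.0 kcal/mol. The step as drawn comes out with a reaction energy of -38.5 kcal/mol from the first minimum to the last. The path started from one initial conformer. The potential was trained to match ωB97M-V in def2-TZVPD.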